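Bonds to make and break, by label, in `O=[N+]([O-])c1cccc([C:9]#[N+:5][N-:7][CH:4]=[CH2:8])c1>>O=[N+]([O-])c1cccc([C:9]2=[N:5][N:7]=[CH:4][CH2:8]2)c1`: C9-C8 has to be made, and no pair of bonded atoms comes apart. As drawn, from left to right, this step is a 1,5-electrocyclisation of an N-vinyl nitrile imine. The reactant is an open chain on a benzene ring. That ring carries a nitro group, and meta to this group it carries C9. C9 has no hydrogen; it is triple-bonded to N5, N5 is bonded to N7, and N7 bears a vinyl group made of C4 and C8. N5 carries a formal plus charge and N7 a formal minus charge, the only formal charges outside the nitro group. C4 has one hydrogen, and C8, the methylene end, has two. The product holds a new five-membered ring beside the benzene ring, with two nitrogens and three carbons. Its atoms run C9, N5, N7, C4, C8, and the new C9-C8 bond closes it. C9-N5 is a double bond in the product, where the reactant has a triple bond. C4-C8 drops to a single bond. N7-C4 rises to a double bond. N5 and N7 carry no formal charge in the product. The geometries come from B3LYP-D3(BJ)/def2-SVP and stay the same at both levels; all energies are electronic energies in the gas phase; reaction energies are differences between the reactant and the product, each at its lowest located minimum. This step's reaction energy reads -45.5 kcal/mol at M06-2X/def2-TZVP and -51.9 kcal/mol at ωB97M-V/def2-TZVP: a shift of -6.4 kcal/mol. Within the class, over 133 counted steps, shifts run from -6.5 kcal/mol to -5.1 kcal/mol in eight cases of ten, with a median of -5.8 kcal/mol; this step, one of those counted, lies inside that span. With a further step of this class in hand, take 5.8 kcal/mol off the value at M06-2X/def2-TZVP, and the result estimates that step's reaction energy at ωB97M-V/def2-TZVP, usually to within 0.7 kcal/mol (how far that span reaches from its median); the margin is on the shift between the two levels alone, not on how accurate either level is. For this step the rule yields -45.5 kcal/mol less 5.8 kcal/mol, that is -51.3 kcal/mol; at ωB97M-V/def2-TZVP the calculation gives -51.9 kcal/mol; the two values lie 0.6 kcal/mol apart, inside the margin.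

How often such an estimate holds was counted on some computed cases of the class; for further cases it may hold less often.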